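Start with the groups on the reacting atoms in `COC(=O)[N-:8][N+:7](C)=[CH2:5].C[Se][CH:3]=[CH2:9]>>COC(=O)[N:8]1[N:7](C)[CH2:5][CH2:9][C@H:3]1[Se]C`: N8 carries a methoxycarbonyl group, N7 a methyl group, C3 a methylseleno group and one hydrogen, while C5 and C9 each carry two hydrogens. The step drawn here, read from left to right, is a 1,3-dipolar cycloaddition of an azomethine imine to an alkene. The azomethine imine `[CH2:5]=[N+:7](C)[N-:8]C(=O)OC` is an open chain of C5, N7 and N8, with a formal positive charge on N7, a formal negative charge on N8 and a double bond between N7 and C5. The alkene `[CH2:9]=[CH:3][Se]C` has its double bond between C3 and C9, and selenium links C3 to a methyl group. Two bonds form: C5-C9 forms between the two methylene ends, and N8-C3 forms between the negatively charged nitrogen and the selenium-bearing carbon. C5-N7 drops to a single bond, and C9-C3 drops to a single bond. Both formal charges are gone in the product `COC(=O)[N:8]1[C@H:3]([Se]C)[CH2:9][CH2:5][N:7]1C`, whose five-membered ring holds the two nitrogens side by side. C3 is now a stereocentre, drawn as one enantiomer. A barrier is counted from the separated molecules; every structure stays as optimised in the gas phase; a solvent model changes the energy alone; every barrier here is an electronic energy at B3LYP-D3(BJ)/def2-SVP. From a conductor-like polarizable continuum model of acetonitrile to the SMD (solvation model based on density) continuum model of acetonitrile this step's barrier goes from 3.4 kcal/mol to 2.4 kcal/mol: a change of -1.0 kcal/mol. With 247 steps of this class counted, the same change of model shifts the barrier by -0.7 kcal/mol in the median, and by -1.2 kcal/mol to -0.4 kcal/mol in eight of ten; this step is one of the counted; it lies within that span. As for a further step of this class, the class's rule gives that step's barrier in the SMD model of acetonitrile as the one in the conductor-like model of acetonitrile less 0.7 kcal/mol, the margin being 0.5 kcal/mol, the span's greatest distance from the median; the margin tells how well the one model's barrier can stand in for the other's, nothing on either model's accuracy; the margin of this class is larger than half of its median shift (0.5 kcal/mol against 0.7 kcal/mol): in eight of ten counted steps the barrier shifts the same way, by -1.2 kcal/mol at one end and -0.4 kcal/mol at the other. Worked through for this step, 3.4 kcal/mol less 0.7 kcal/mol equals 2.7 kcal/mol; computed in the SMD model of acetonitrile, the barrier is 2.4 kcal/mol, a distance of 0.3 kcal/mol, inside the margin; the barrier in the conductor-like model of acetonitrile, left as it is, lies 1.0 kcal/mol from the value computed in the SMD model of acetonitrile.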